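`CO[C:3](C)=[C:6]=O.CC(C)(C)[CH:8]=[O:5]`

A methoxy group and a methyl group sit on C3 of the ketene, and a tert-butyl group sits on C8 of the aldehyde: `CO[C:3](C)=[C:6]=O.CC(C)(C)[CH:8]=[O:5]>>CO[C@:3]1(C)[C:6](=O)[O:5][C@H:8]1C(C)(C)C`. The step drawn here, read from left to right, is a [2+2] cycloaddition of a ketene with a carbonyl compound to a beta-lactone.

Ketene partner: C3 is double-bonded to C6, and C6 is double-bonded in turn to an oxygen that carries no label. C6 has no other substituent. C3 has no hydrogen; its two remaining bonds go to the methoxy oxygen and the methyl carbon. Aldehyde partner: C8 is double-bonded to O5 and bears one hydrogen plus the tert-butyl group, whose quaternary carbon carries three methyl groups. O5 has no substituent, and neither partner has a formal charge.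

Now the bonds, which all lie between or within these four labelled atoms. Two new bonds link the partners. C3-C8 forms, joining the ketene carbon with the methoxy and methyl groups to the aldehyde carbon. C6-O5 forms, joining the ketene carbon that bears the unlabelled oxygen to the aldehyde oxygen. No bond breaks. C3-C6 drops to a single bond, and C8-O5 drops to a single bond. C6 keeps its double bond to the unlabelled oxygen.

The product `CO[C@:3]1(C)[C:6](=O)[O:5][C@H:8]1C(C)(C)C` has one four-membered ring, made of three carbons and one oxygen. Going round it: C3, C6, O5, C8. C3 now bears the methoxy and methyl groups as a ring carbon with four single bonds, C6 is the ring carbonyl carbon, and C8 bears the hydrogen and the tert-butyl group. C3 and C8 are both drawn as stereocentres.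

Gas phase, electronic energies, barriers from the separated molecules; the geometries come from B3LYP-D3(BJ)/def2-SVP. This step's barrier is 25.8 kcal/mol at B3LYP/def2-SVP and 18.2 kcal/mol at B3LYP-D3(BJ)/def2-SVP: it moves by -7.6 kcal/mol. That move has a median of -5.8 kcal/mol in its class (357 steps computed alike) and runs from -7.6 kcal/mol to -4.4 kcal/mol in eight of ten: this step lies at the lower edge of that span. The barrier at B3LYP/def2-SVP with the class's median added came within 1.8 kcal/mol of the barrier at B3LYP-D3(BJ)/def2-SVP in eight of ten or more of these steps: allow for as much on a next step of the class. Tried on this step: 20.0 kcal/mol expected, 18.2 kcal/mol found at B3LYP-D3(BJ)/def2-SVP: off by 1.8 kcal/mol, inside the allowance.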